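Read off the left side of this reaction, an amide group and an imine group sit next to each other: `[H]/[N:9]=[CH:7]\[C:5](=[O:8])[NH2:3]>>[O:8]=[C:5]=[CH:7][NH:9][NH2:3]`. Sorted by what happens to the bonds, this step stands with steps that start from one molecule, from a public data set, recomputed at one level, in which likewise a nitrogen-nitrogen bond forms, a carbon-nitrogen bond breaks, a carbon-carbon single bond becomes a double bond and a carbon-nitrogen double bond becomes a single bond. In the steps of one class the same bonds change and the same ones share an atom; the members have at most 9 non-hydrogen atoms.

The reactant, `[H]/[N:9]=[CH:7]\[C:5]([NH2:3])=[O:8]`, is an alpha-imino amide, with the imine carbon bonded directly to the carbonyl carbon. C5 is the amide carbon: it carries O8 as the carbonyl oxygen and N3 as an amino group with two hydrogens. Its neighbour C7 carries one hydrogen and is double-bonded to N9, and N9 carries one hydrogen of its own. Along the chain N3, C5, C7, N9 the two nitrogens are three bonds apart, with the two carbons between them. The C5-N3 bond breaks and the N3-N9 bond forms, and the amino group ends up on N9 in the same step. The C5-C7 bond rises to a double bond, and the C7-N9 bond drops to a single bond. At the saddle point N3, C5, C7 and N9 make up a ring of four atoms, with O8 outside it. The product, `[NH2:3][NH:9][CH:7]=[C:5]=[O:8]`, is a ketene that carries a new nitrogen-nitrogen bond: C5 now has two neighbours, C7 and O8, each joined to it by a double bond, and N9 now bears the amino group N3.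

Both barriers count from the minimum at the reactant end of the path, at B3LYP-D3(BJ)/def2-SVP, with geometries and harmonic frequencies of that level, as an ideal gas at 298.15 K and 1 atm; in this class one molecule passes through the saddle point. From electronic to Gibbs free energy a barrier adds three changes: zero-point energy, thermal enthalpy, and entropy times minus the temperature. In free energy the barrier of this step reads 86.4 kcal/mol, in electronic energy 87.0 kcal/mol: they differ by the correction, -0.6 kcal/mol. 56 of this class's steps give a median correction of -1.5 kcal/mol; their middle four fifths span -2.5 kcal/mol to -0.6 kcal/mol; the step told here lies at the upper end of that range. The rule to carry over: electronic barrier less 1.5 kcal/mol gives the barrier in free energy, within 1.0 kcal/mol for at least four in five counted steps. On this step the rule predicts 85.5 kcal/mol, the calculation finds 86.4 kcal/mol, 0.9 kcal/mol away, inside the margin.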